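`[CH:1]#[N+:7][NH-:3].COC(=O)CC[C:9]#[CH:5]`

Five atoms make up the ring in which the bonds change: C1, N7 and N3 from one molecule, C5 and C9 from the other, as drawn in `[CH:1]#[N+:7][NH-:3].COC(=O)CC[C:9]#[CH:5]>>COC(=O)CC[c:9]1[nH:3][n:7][cH:1][cH:5]1`. The step drawn here, read from left to right, is a 1,3-dipolar cycloaddition of a nitrile imine to an alkyne.

Take the left side one molecule at a time. In `[CH:1]#[N+:7][NH-:3]`, C1 carries one hydrogen and a triple bond to N7, which has the formal plus charge, while N3 has the formal minus charge and its own hydrogen. In `[CH:5]#[C:9]CCC(=O)OC`, C5 and C9 share a triple bond at the end of the molecule. C5 is the end carbon with its hydrogen, and C9 holds a chain of two methylene groups that runs to the methyl ester.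

Now the right side, `COC(=O)CC[c:9]1[cH:5][cH:1][n:7][nH:3]1`. The drawing joins the two molecules one way round: C5 to C1, and C9 to N3. Two bonds form, C1-C5 and N3-C9, and together they close the ring. C1-N7 and C5-C9 are drawn as triple bonds on the left, and both stand inside the new ring on the right. The hydrogens on C1, N3 and C5 stay on their atoms in the drawing. The ester chain stays on C9, outside the ring. The left side carries two formal charges, and the right side carries none.

Before any numbers, the ground rules. The setting, unless another is named: electronic energy, B3LYP-D3(BJ)/def2-SVP, the gas phase, with a barrier measured from the complex of the two partners. The bond orders are of Wiberg's kind, in the IAO basis and the charges are IAO charges.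

Where does the transition state lie? 23% of the stretch of the path in which the bonds change lies before the transition state. Bond by bond, judged by how far the bond changes have come at the transition state, 17% on average (under 40% early, over 60% late), the transition state is early; the per cent of the stretch says where it lies on the way, which is another measure.

How high is the climb to it? In the calculation the climb comes out as a barrier that comes to 13.1 kcal/mol above the complex of the two partners, in electronic energy at B3LYP-D3(BJ)/def2-SVP in the gas phase. Beside it stands a barrier that comes to 14.4 kcal/mol above the complex of the two partners, in electronic energy at ωB97M-V/def2-TZVP//B3LYP-D3(BJ)/def2-SVP in the gas phase.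

The atoms to look at now are C1 and C5, and across the ring N3 and C9. 26% into the stretch of the path in which the bonds change, the electronic energy at B3LYP-D3(BJ)/def2-SVP in the gas phase stands at 12.9 kcal/mol above the complex of the two partners; C1-C5 is 2.33 Å long (bond order 0.29), N3-C9 is 2.29 Å long (0.26).

And what do C1-C5 and N3-C9 look like near the close of that stretch? 96% into that stretch the energy stands at -91.4 kcal/mol; C1-C5 is 1.49 Å long (bond order 1.24), N3-C9 is 1.47 Å long (1.16).

The point at 96% of that stretch is not the path's end: its energy stands 13.6 kcal/mol above the minimum at the product end of the path. The step has a reaction energy of -105.0 kcal/mol between the minima at the two ends of the path, in electronic energy at B3LYP-D3(BJ)/def2-SVP in the gas phase.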